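What sits on the reacting atoms? In `Br[C:8]([CH:9]=[CH2:7])=[CH2:4].C1COC(C[CH:3]=[O:5])O1>>Br[C:8]1=[CH:9][CH2:7][O:5][C@H:3](CC2OCCO2)[CH2:4]1` the bromine stands on C8, which is bonded to the methylene end C4 and to C9, and C9 carries the methylene end C7. The aldehyde carbon C3 bears O5, one hydrogen and a methylene link to a five-membered ring with two oxygens.

What must change? Two bonds form, C4-C3 and C7-O5. C3-O5 drops to a single bond, C4-C8 and C9-C7 each drop to a single bond, and C8-C9 rises to a double bond. A six-membered ring closes that holds O5, with the bromine still on C8. The step drawn here, read from left to right, is a hetero-Diels-Alder reaction of a diene with a heterodienophile.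

What should that cost? The forecaster reasoned that a simple, unactivated aldehyde and a diene with no strongly donating group would give no good frontier-orbital match. It thought the bromine on C8 would do little to lower the barrier. The forecaster expected a barrier somewhat above that of an all-carbon case. The forecaster argued that a carbonyl pi bond would be stronger than an alkene pi bond. It assumed that the carbon-oxygen sigma bond gained would be about as strong as a carbon-carbon sigma bond. The step should therefore release less energy than an all-carbon case.

Now the height itself: from which zero, and in which energy? Unless something else is named, an energy here is an electronic energy at ωB97M-V/def2-TZVP on geometries from B3LYP-D3(BJ)/def2-SVP in the gas phase and a barrier is counted from the separated molecules. On that footing the calculation gives a barrier of 23.5 kcal/mol above the separated molecules, in electronic energy at ωB97M-V/def2-TZVP//B3LYP-D3(BJ)/def2-SVP in the gas phase. Concerning that height, the blind forecast of 29.0 kcal/mol for the barrier in electronic energy above the separated molecules at ωB97M-V/def2-TZVP//B3LYP-D3(BJ)/def2-SVP in the gas phase lies 5.5 kcal/mol over the calculated value.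

From where else can the count begin? The two partners also form a complex, and from there the path has a barrier of 26.3 kcal/mol above the complex of the two partners, in electronic energy at ωB97M-V/def2-TZVP//B3LYP-D3(BJ)/def2-SVP in the gas phase. How far apart do the two zeros lie? Counted from the complex of the two partners the barrier in electronic energy at B3LYP-D3(BJ)/def2-SVP in the gas phase is 5.2 kcal/mol higher than counted from the separated molecules. One caution: in a basis of this size each partner borrows the other's basis functions once the two are close, which lowers the complex and the transition state by a few kcal/mol against the separated molecules (basis-set superposition).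

How much depends on the method? Level after level on the same structures (the saddle point and the minima on both sides, from B3LYP-D3(BJ)/def2-SVP), the barrier in electronic energy above the separated molecules in the gas phase reads 16.2 kcal/mol at B3LYP-D3(BJ)/def2-SVP, 23.8 kcal/mol at M06-2X/def2-TZVP, 19.8 kcal/mol at ωB97X-D/def2-SVP, 24.5 kcal/mol at ωB97X-D/def2-TZVP and 23.5 kcal/mol at ωB97M-V/def2-TZVP. Taken one at a time, in electronic energy in the gas phase, the change from B3LYP-D3(BJ)/def2-SVP to ωB97X-D/def2-SVP//B3LYP-D3(BJ)/def2-SVP raises the barrier, counted from the separated molecules, by 3.6 kcal/mol. Likewise, in electronic energy in the gas phase, the change from B3LYP-D3(BJ)/def2-SVP to M06-2X/def2-TZVP//B3LYP-D3(BJ)/def2-SVP raises the barrier, counted from the separated molecules, by 7.6 kcal/mol. In electronic energy in the gas phase, the change from B3LYP-D3(BJ)/def2-SVP to ωB97X-D/def2-TZVP//B3LYP-D3(BJ)/def2-SVP raises the barrier, counted from the separated molecules, by 8.3 kcal/mol.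

What happens once a surrounding medium enters? Going from the gas phase to a conductor-like polarizable continuum model of acetonitrile at B3LYP-D3(BJ)/def2-SVP, in electronic energy, raises the barrier, counted from the separated molecules, by 2.7 kcal/mol; going from the gas phase to the SMD (solvation model based on density) continuum model of acetonitrile at B3LYP-D3(BJ)/def2-SVP, in electronic energy, raises the barrier, counted from the separated molecules, by 2.1 kcal/mol. For the second medium, going from the gas phase to a conductor-like polarizable continuum model of toluene at B3LYP-D3(BJ)/def2-SVP, in electronic energy, raises the barrier, counted from the separated molecules, by 1.5 kcal/mol; going from the gas phase to the SMD (solvation model based on density) continuum model of toluene at B3LYP-D3(BJ)/def2-SVP, in electronic energy, raises the barrier, counted from the separated molecules, by 1.2 kcal/mol.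

Where does the step lead? The path ends with a reaction energy that comes to -28.6 kcal/mol between the separate, relaxed molecules of the two sides, in electronic energy at ωB97M-V/def2-TZVP//B3LYP-D3(BJ)/def2-SVP in the gas phase. The blind forecast of -17.0 kcal/mol for the reaction energy in electronic energy between the separate, relaxed molecules of the two sides at ωB97M-V/def2-TZVP//B3LYP-D3(BJ)/def2-SVP in the gas phase lies 11.6 kcal/mol over the calculated value. The path itself shows a reaction energy that comes to -20.5 kcal/mol between the minima at the two ends of the path, in electronic energy at ωB97M-V/def2-TZVP//B3LYP-D3(BJ)/def2-SVP in the gas phase. Another level gives a reaction energy that comes to -19.3 kcal/mol between the minima at the two ends of the path, in electronic energy at B3LYP-D3(BJ)/def2-SVP in the gas phase.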